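Take a look with me at this reaction: `C[C:2](=[O:4])[C:5](c1ccco1)=[C:7]=[O:9].[CH2:8]=[O:3]>>C[C:2]1=[C:5](c2ccco2)[C:7](=[O:9])[O:3][CH2:8][O:4]1`.

Which bonds have to be made? O4-C8 is a new bond and C7-O3 is a new bond, so two bonds form. Does any pair of atoms come apart? None does: every other change in this drawing is a change of bond order between atoms that stay joined.

The step drawn here, read from left to right, is a [4+2] cycloaddition of an alpha-oxoketene with a carbonyl compound to a 1,3-dioxin-4-one.

Now let us go through the partners atom by atom. The left-hand molecule is `C[C:2](=[O:4])[C:5](=[C:7]=[O:9])c1ccco1`. Start at C2, which carries a methyl group and has a double bond to O4, and you have a ketone group. C2 is joined by a single bond to C5. C5 has a double bond to C7, and C7 has a double bond to O9, and that chain is the ketene unit. What else sits at these atoms? C5 bears a furan ring, attached through the ring carbon next to the furan oxygen. C5 carries no hydrogen, and C7 has no neighbours beyond C5 and O9.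

The other partner is `[CH2:8]=[O:3]`, formaldehyde. Here you have C8 with a double bond to O3, and two hydrogens on C8, with no further group at either atom.

What does the product look like? Read `C[C:2]1=[C:5](c2ccco2)[C:7](=[O:9])[O:3][CH2:8][O:4]1` and walk round its six-membered ring: C2, C5, C7, O3, C8, O4, and back to C2. Notice which atoms have met. The ketone oxygen O4 is now bonded to the formaldehyde carbon C8, and the formaldehyde oxygen O3 is now bonded to the ketene carbon C7.

What happens to the bonds already present? C8-O3 drops to a single bond. O4-C2 drops to a single bond. C5-C7 drops to a single bond. C2-C5 rises to a double bond, and this is the one carbon-carbon double bond in the new ring. C7-O9 is drawn as a double bond on both sides, and O9 stands outside the ring as a carbonyl oxygen. The methyl group stays on C2 and the furan ring stays on C5, side by side on that double bond, while C8 sits between the two ring oxygens O3 and O4 with its two hydrogens.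

A bond's progress is the share made of its change in Wiberg bond order from end to end of the path; the energies, electronic, in the gas phase, at B3LYP-D3(BJ)/def2-SVP, count from the complex of the two partners. The step has a barrier of 5.9 kcal/mol and a reaction energy of -33.3 kcal/mol. At the saddle point O4-C8 measures 2.15 Å (bond order 0.19) and C7-O3 measures 2.15 Å (bond order 0.17). There the two forming bonds have come 17% of their way on the mean; in its class, 141 steps computed alike, the median is 24% and eight of ten lie between 18% and 32%: this step lies at the lower edge of that span, within a point of its end. These steps split at their median reaction energy, -22.9 kcal/mol: the more downhill half has its saddle points at a median of 22%, the other half at 27%: in this class the bonds have come less far at the saddle points of the more downhill steps; this step is of the more downhill half. Beside two other classes computed alike, from the most downhill on, each with its median reaction energy and the median of how far the bonds have come at its saddle points: a transfer of two hydrogens from a dihydroarene to an alkene, drawn as one step, 33 steps: -39.0 kcal/mol, 40%; this step's class, 141 steps: -22.9 kcal/mol, 24%; an electrocyclic ring opening of a cyclobutene, 210 steps: -9.5 kcal/mol, 45%. A next step of this step's class has 8 points to allow for around the class's median: eight of ten or more of its steps keep within that; less far the more downhill that next step is.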